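The bonds to be made and broken can be read from the labelled reaction, `Fc1cc(F)cc([CH2:8][OH:9])c1.C/[CH:4]=[N:1]/C>>Fc1cc(F)cc([CH:8]=[O:9])c1.C[CH2:4][NH:1]C`. The step drawn here, read from left to right, is an uncatalysed transfer of two hydrogens from an alcohol to an imine. On the imine side, H8-C4 forms and H9-N1 forms. On the alcohol side, H8-C8 breaks and O9-H9 breaks. Two further bonds change their order in the same step: C8-O9 rises to a double bond, and C4-N1 drops to a single bond. H8 passes from C8 to C4, and H9 passes from O9 to N1.

The alcohol is `[OH:9][CH2:8]c1cc(F)cc(F)c1`, a difluorobenzyl alcohol. Its benzene ring of six carbons carries two fluorine atoms, each meta to the ring carbon that bears C8. C8 is a methylene carbon, bonded to that ring carbon, to the hydroxyl oxygen O9 and to two hydrogens. One of these two hydrogens is H8, and the other stays on C8 throughout. H9 is the hydroxyl hydrogen on O9. The fluorine atoms stand on the ring, and neither sits on a reacting atom.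

The imine is `C/[CH:4]=[N:1]/C`. Its carbon-nitrogen double bond joins C4 to N1. C4 bears a methyl group and one hydrogen, and N1 bears a methyl group. No other group stands on either atom.

On the product side, the aldehyde `[O:9]=[CH:8]c1cc(F)cc(F)c1` keeps the ring and both fluorine atoms unchanged. Its C8 carries the ring, the hydrogen that stayed, and O9 as the carbonyl oxygen. The secondary amine `C[CH2:4][NH:1]C`, ethylmethylamine, has C4 as the methylene carbon of an ethyl group, with H8 on it. Its N1 carries the former H9, the ethyl group and the methyl group. Neither the two reactants nor the two products bear a formal charge.

Counted from the complex of the two partners, the energies are electronic, at B3LYP-D3(BJ)/def2-SVP in the gas phase; how far a bond has come is measured by the share made of its change in Wiberg bond order from end to end of the path. The barrier comes to 31.9 kcal/mol, the reaction energy to +2.2 kcal/mol. The saddle point has H8-C4 at 1.56 Å (bond order 0.30), H9-N1 at 1.13 Å (bond order 0.63), H8-C8 at 1.26 Å (bond order 0.61) and O9-H9 at 1.41 Å (bond order 0.26). There the four forming and breaking bonds have come 50% of their way on the mean; in its class, 38 steps computed alike, the median is 52% and eight of ten lie between 49% and 56%: this step lies at the lower edge of that span, within a point of its end. Cut in two at their median reaction energy, +2.2 kcal/mol, these steps part so: the less uphill half has its saddle points at a median of 50%, the other half at 53%: in this class the bonds have come less far at the saddle points of the less uphill steps; this step is of the less uphill half. Three classes computed alike, in the order of their median reaction energies, each with that median and with the median of how far the bonds have come at its saddle points: a gas-phase shift of a hydrogen from oxygen to silicon within the Lewis adduct of a silylene with a single water or alcohol molecule, the second half of the insertion into the O-H bond, 39 steps: -55.9 kcal/mol, 60%; a Diels-Alder reaction of a 2-pyrone with an alkene, 32 steps: -13.6 kcal/mol, 40%; this step's class, 38 steps: +2.2 kcal/mol, 52%. A next step of this step's class has 4 points to allow for around the class's median: eight of ten or more of its steps keep within that; less far the less uphill that next step is. At the more reliable ωB97M-V/def2-TZVP the median reaction energy for the Diels-Alder reaction of a 2-pyrone with an alkene would be about -21 kcal/mol in place of -13.6 kcal/mol.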